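The trimethylsilyl member: `C[Si](C)(C)[C:1](=[O:5])[CH:3]=[C:10]=[O:4].C[CH:9]=[O:2]>>C[Si](C)(C)[C:1]1=[CH:3][C:10](=[O:4])[O:2][C@H:9](C)[O:5]1`. The 4-acetylphenyl member: `CC(=O)c1ccc([C:1](=[O:5])[CH:3]=[C:10]=[O:4])cc1.C[CH:9]=[O:2]>>CC(=O)c1ccc([C:1]2=[CH:3][C:10](=[O:4])[O:2][C@@H:9](C)[O:5]2)cc1`.

The pair shown is made of two reactions of a single class: from left to right as drawn, a [4+2] cycloaddition of an alpha-oxoketene with a carbonyl compound to a 1,3-dioxin-4-one each time.

Both reactions have the same second partner and the same reacting atoms. On the left-hand side of the trimethylsilyl member and of the 4-acetylphenyl member stands acetaldehyde, with carbonyl carbon C9 and carbonyl oxygen O2, beside an alpha-oxoketene. In that alpha-oxoketene the ketone carbon C1 bears O5 and is joined to C3, a carbon with one hydrogen, and C3 is double-bonded to the ketene carbon C10, which carries O4. The right-hand side of each member is one molecule. It contains a six-membered ring of four carbon atoms and two oxygen atoms. The ring runs through C1, C3, C10, O2, C9 and O5, and O4 lies outside it as the carbonyl oxygen on C10. The right-hand side has two bonds that the left-hand side lacks: O5-C9 forms and C10-O2 forms. No connection between two atoms is gone; what is lost are double bonds. O5-C1 drops to a single bond, C3-C10 drops to a single bond and C9-O2 drops to a single bond, while C1-C3 rises to a double bond. The changed group sits on C1, an atom whose bonds change, on both sides. In the trimethylsilyl member silicon is bonded directly to C1. In the 4-acetylphenyl member a benzene ring is bonded to C1 through one ring carbon, and the acetyl group stands at the para position of that ring, away from the atoms whose bonds change.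

Which member has the lower, that is the more negative, reaction energy is said only for differences above 1.0 kcal/mol; right-hand side less left-hand side, taken between the separate, relaxed molecules of the two sides: that is either member's reaction energy; the four reaction energies are electronic energies, computed for the gas phase; at neither level is a structure relaxed again: reactants and products stand as optimised at B3LYP-D3(BJ)/def2-SVP. The trimethylsilyl member's reaction energy at B3LYP-D3(BJ)/def2-SVP amounts to -37.6 kcal/mol, the 4-acetylphenyl member's to -34.5 kcal/mol; the two differ by 3.1 kcal/mol, with the trimethylsilyl member the lower. The trimethylsilyl member has a reaction energy of -37.1 kcal/mol at ωB97M-V/def2-TZVP, the 4-acetylphenyl member one of -32.8 kcal/mol: a difference of 4.3 kcal/mol, and the trimethylsilyl member lies lower. The difference, the 4-acetylphenyl member's reaction energy less the trimethylsilyl member's, is what a formal exchange would cost or give: the 4-acetylphenyl member's reaction forwards together with the trimethylsilyl member's backwards. Between B3LYP-D3(BJ)/def2-SVP and ωB97M-V/def2-TZVP the shifts in reaction energy are +0.5 kcal/mol for the trimethylsilyl member, +1.7 kcal/mol for the 4-acetylphenyl member; with its sign, the difference is +3.1 kcal/mol before and +4.3 kcal/mol after the change, 1.2 kcal/mol apart. In this class, where 824 pairs of 468 reactions are counted, 0.6 kcal/mol is the median size of a difference's change, 1.3 kcal/mol that of a reaction energy's shift; in eight pairs out of ten the change is 1.4 kcal/mol or less; of 551 pairs with a lower member at B3LYP-D3(BJ)/def2-SVP, that member is still the lower at ωB97M-V/def2-TZVP in 472, the other one in 1, and the call is too close in 78; this pair was itself counted. Given a further pair from this class, the difference at B3LYP-D3(BJ)/def2-SVP serves as the estimate at ωB97M-V/def2-TZVP, to within 1.4 kcal/mol eight times out of ten; of the 551 ranked pairs the ranking survives in 472; the 0.6 kcal/mol of a difference compares with 1.3 kcal/mol for a reaction energy on its own: at least double; the accuracy of either level is not what these counts test. This pair: a change of 1.2 kcal/mol in the difference, within the 1.4 kcal/mol that covers eight pairs in ten; and the trimethylsilyl member keeps the lower reaction energy from B3LYP-D3(BJ)/def2-SVP to ωB97M-V/def2-TZVP.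

How often such an estimate holds was counted on some computed cases of the class; for further cases it may hold less often.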